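`CCCC[C@:3]1([Cl:2])[N:6]=[N:4]1`

Note to self: reread this one from the drawing, slowly. The reactant is a small ring with both of its substituents on its only carbon. The ring has three atoms. Its carbon is C3, and its two nitrogens, N4 and N6, are joined to each other by a double bond. C3 carries Cl2 and a straight four-carbon chain, each attached by a single bond. Neither nitrogen has a substituent, so every group in the molecule sits on C3. The carbons of the chain carry no labels, and nothing in the drawing changes along them.

The reaction as drawn: `CCCC[C@:3]1([Cl:2])[N:6]=[N:4]1>>CCCC[C:3][Cl:2].[N:6]#[N:4]`

The step drawn here, read from left to right, is a loss of dinitrogen from a diazirine to a carbene.

Reading across the arrow, the left side is one molecule and the right side two. On the right, C3 still holds Cl2 and the chain, and it has lost both ring nitrogens. That leaves C3 with two drawn bonds. N4 and N6 leave as one molecule, `[N:6]#[N:4]`. Two bonds break, C3-N6 and C3-N4. N6-N4 is drawn double on the left and triple on the right. The drawing shows no formal charges on either side.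

Now the conventions for everything below. Unless something else is named, an energy here is an electronic energy at B3LYP-D3(BJ)/def2-SVP in the gas phase, and a barrier is counted from the minimum at the reactant end of the path. For these notes, by bond order is meant the Wiberg bond order in the IAO basis.

Along the path, the atoms to watch are C3, N4 and N6: 25% into the stretch of the path in which the bonds change, the electronic energy at B3LYP-D3(BJ)/def2-SVP in the gas phase stands at 32.2 kcal/mol above the minimum at the reactant end of the path; C3-N6 is 1.66 Å long (bond order 0.78), C3-N4 is 1.94 Å long (0.65).

Where does the transition state lie? The transition state comes at 35% of the stretch of the path in which the bonds change.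

How high is the barrier? The climb comes out as a 34.2 kcal/mol barrier in electronic energy above the minimum at the reactant end of the path at B3LYP-D3(BJ)/def2-SVP in the gas phase. Beside it stands a 35.0 kcal/mol barrier in electronic energy above the minimum at the reactant end of the path at ωB97M-V/def2-TZVP//B3LYP-D3(BJ)/def2-SVP in the gas phase.

How far have the two breaking bonds come at that saddle point? The two breaking bonds have made 40% of their change in bond order at the transition state, on average: by that measure (under 40% early, over 60% late) it is central; where it lies on the way, in per cent of the stretch, is another measure.

The path has a single stage.

The same atoms, C3, N4 and N6, once more: 73% into the stretch of the path in which the bonds change, the electronic energy at B3LYP-D3(BJ)/def2-SVP in the gas phase stands at 23.0 kcal/mol above the minimum at the reactant end of the path; C3-N6 is 2.22 Å long (bond order 0.17), C3-N4 is 2.52 Å long (0.12).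

The point at 73% of that stretch is not the path's end: its energy stands 10.6 kcal/mol above the minimum at the product end of the path.

The step as a whole carries a 12.4 kcal/mol reaction energy in electronic energy between the minima at the two ends of the path at B3LYP-D3(BJ)/def2-SVP in the gas phase.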